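Which bonds have to be made and broken, atom by atom, in `[N-:4]=[N+:8]=[O:7].COC(=O)[C:5]1=[CH:3]C(=O)C=CC1=O>>COC(=O)[C@:5]12C(=O)C=CC(=O)[C@H:3]1[N:4]=[N:8][O:7]2`?

The step drawn here, read from left to right, is a 1,3-dipolar cycloaddition of nitrous oxide to an alkene. Two bonds form, O7-C5 and N4-C3. None breaks. O7-N8 drops to a single bond, and C5-C3 drops to a single bond. N4-N8 is drawn as a double bond on both sides of the arrow.

What are the two molecules? Nitrous oxide, `[N-:4]=[N+:8]=[O:7]`, is a chain of three atoms, N4, N8 and O7, with N8 in the middle. As drawn, N8 carries a positive formal charge and N4 a negative one. The alkene `COC(=O)[C:5]1=[CH:3]C(=O)C=CC1=O` is a six-membered carbon ring with two ketone groups at opposite ring positions and two ring double bonds. C5-C3 is one of these two; the other carries no label and stands unchanged in the product.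

What sits at the reacting atoms? C5 bears the methyl ester group, joined through its carbonyl carbon, and is bonded in the ring to one ketone carbon. C3 bears a hydrogen and is bonded in the ring to the other ketone carbon.

Which end of the chain goes to which carbon? O7 goes to C5, the carbon with the ester group, and N4 goes to C3, the carbon with the hydrogen.

What is new in the product `COC(=O)[C@@:5]12[O:7][N:8]=[N:4][C@@H:3]1C(=O)C=CC2=O`? A five-membered ring of C5, C3, N4, N8 and O7 now shares the C5-C3 bond with the six-membered ring. C5 bears O7 beside its ester group, C3 bears N4 beside its hydrogen, and both are stereocentres. The formal charges on N4 and N8 are gone.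

Barriers from the separated molecules, in electronic energy, in the gas phase, on geometries optimised at B3LYP-D3(BJ)/def2-SVP. -6.2 kcal/mol: by so much this step's barrier moves from B3LYP/def2-SVP, 32.4 kcal/mol, to B3LYP-D3(BJ)/def2-SVP, 26.2 kcal/mol. Over 75 steps of the class, computed alike, that change has a median of -5.7 kcal/mol; its middle eight tenths run from -6.5 kcal/mol to -4.7 kcal/mol: this step lies inside that span. The barrier at B3LYP/def2-SVP with the class's median added came within 1.0 kcal/mol of the barrier at B3LYP-D3(BJ)/def2-SVP in eight of ten or more of these steps: allow for as much on a next step of the class. For this step the sum is 26.7 kcal/mol and the barrier at B3LYP-D3(BJ)/def2-SVP 26.2 kcal/mol: 0.5 kcal/mol apart, within the allowance; without the median added the miss is 6.2 kcal/mol; this step is itself among the 75 steps counted.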